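Let us put on the board what the forecaster had in front of it: the reactant `FC(F)[C:2]([O:1][CH2:5][CH:6]=[CH2:9])=[CH2:3]`, the product `FC(F)[C:2](=[O:1])[CH2:3][CH2:9][CH:6]=[CH2:5]`, the bonds that change, the chair shape that was asked for, and the method. What it did not have is any number, any length, any energy.

We can read the same drawing. O1 is joined to C2 and to C5. C2 carries the difluoromethyl group and a double bond to C3. On the other side of the oxygen, C5 is a methylene joined to C6, and C6 has a double bond to the terminal C9. In the product C3-C9 is a new bond. O1-C5 is lost. C2-O1 rises to a double bond, and C5-C6 rises to a double bond. C3-C2 drops to a single bond, and C6-C9 drops to a single bond. The reacting atoms O1, C2, C3, C9, C6 and C5 close a ring of six at the transition state, and that ring is a chair.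

Now the reasoning from the drawing alone. The forecaster reasoned that the allyl chain carries no substituent and that the chair should therefore be undistorted. The forecaster thought that the difluoromethyl group on C2 would support the developing carbonyl as the bond from oxygen to C5 loosens. It reasoned that this support should bring the barrier somewhat below that of the parent ether. For the geometry it expected a stretched breaking bond and a still long forming bond. The forecaster judged that both bonds would stand roughly midway in bond order, so it expected a central transition state. The forecaster assumed that a dispersion-corrected hybrid functional with a small basis would give a barrier of the usual size for this kind of rearrangement.

We turn to the optimised saddle point, and we start with the new carbon-carbon bond. The calculation places C3-C9 at 2.35 Å at the transition state, against C3-C9 at 1.55 Å at the product end of the path. On that distance, the blind forecast of 2.25 Å for C3-C9 at the transition state came out 0.10 Å too short, which counts as a hit.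

Next the bond from oxygen. It starts as O1-C5 at 1.44 Å at the reactant end of the path, and the saddle point has O1-C5 at 1.93 Å at the transition state. The forecast of 1.95 Å for O1-C5 came out 0.02 Å too long, which counts as a hit.

How far along is each bond electronically? A word on terms: by bond order is meant the Wiberg bond order in the IAO basis, by charge the IAO charge. We find C3-C9 with a bond order of 0.31 at the transition state and O1-C5 with a bond order of 0.43. The four bonds that only change order come next on the board: C2-O1 with a bond order of 1.37, C5-C6 with a bond order of 1.38 and C3-C2 with a bond order of 1.50. The remaining one is C6-C9 with a bond order of 1.55. In terms of progress, C3-C9 has made 31% of its change in bond order, while O1-C5 has made 53% of its change in bond order. On average the two forming and breaking bonds stand at 42% of their change in bond order. As for where the saddle point lies on the way, the blind forecast that the transition state would be central holds: the transition state is central.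

That leaves the energies. Our convention for them: the level is B3LYP-D3(BJ)/def2-SVP in the gas phase and the energies are given in electronic energy, unless something else is named; a barrier is counted from the reactant at its lowest located minimum. The rearrangement comes with a -18.4 kcal/mol reaction energy in electronic energy between the separate, relaxed molecules of the two sides at B3LYP-D3(BJ)/def2-SVP in the gas phase. What does a surrounding medium do to the climb? In the computed numbers, going from the gas phase to the SMD (solvation model based on density) continuum model of toluene at B3LYP-D3(BJ)/def2-SVP, in electronic energy, moves the barrier, counted from the reactant at its lowest located minimum, by 0.5 kcal/mol, which counts as about the same. Likewise, going from the gas phase to the SMD (solvation model based on density) continuum model of acetonitrile at B3LYP-D3(BJ)/def2-SVP, in electronic energy, moves the barrier, counted from the reactant at its lowest located minimum, by 0.3 kcal/mol, which counts as about the same. Another functional on the same structures yields a barrier in electronic energy above the reactant at its lowest located minimum at ωB97X-D/6-311+G(d,p)//B3LYP-D3(BJ)/def2-SVP in the gas phase that comes to 28.6 kcal/mol. And the climb to the chair itself appears as a barrier in electronic energy above the reactant at its lowest located minimum at B3LYP-D3(BJ)/def2-SVP in the gas phase that comes to 23.1 kcal/mol. The blind forecast of 26.0 kcal/mol for the barrier in electronic energy above the reactant at its lowest located minimum at B3LYP-D3(BJ)/def2-SVP in the gas phase came out 2.9 kcal/mol too high.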